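Question: which bonds change in the step `COC(=O)[N-:8][N+:3](C)=[CH2:7].O=C[CH:2]=[CH2:5]>>COC(=O)[N:8]1[N:3](C)[CH2:7][CH2:5][C@@H:2]1C=O`, and how high is its barrier in two kinds of calculation?

Two bonds have to be made, C7-C5 and N8-C2, while C7-N3 drops to a single bond and C5-C2 drops to a single bond. Nothing is broken outright: every pair of atoms joined in the reactants stays joined in the product. The step drawn here, read from left to right, is a 1,3-dipolar cycloaddition of an azomethine imine to an alkene.

One molecule is `[CH2:7]=[N+:3](C)[N-:8]C(=O)OC`. Its reacting chain runs from C7 through N3 to N8. C7 is a methylene end, joined by a double bond to N3. N3 carries a methyl group and a formal positive charge, and a single bond joins it to N8. N8 carries a formal negative charge and the methyl ester group, so the molecule as a whole is neutral.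

The other molecule, `[CH2:5]=[CH:2]C=O`, is propenal, and C2 and C5 are the two carbons of its double bond. C5 is a methylene end. C2 carries one hydrogen and the formyl group, whose carbon-oxygen double bond stays as drawn through the step. The methyl group on N3 and the ester group on N8 also stay as drawn.

The ends meet in pairs: the methylene end C7 joins the methylene end C5, and the negatively charged N8 joins C2, the carbon with the formyl group. The transition state of this step is exo, with the formyl group turned s-cis to the C5-C2 double bond.

In the product `COC(=O)[N:8]1[C@@H:2](C=O)[CH2:5][CH2:7][N:3]1C` a five-membered ring is new, made up of N8, N3, C7, C5 and C2, and both formal charges are gone. C2 is now a stereocentre, bearing the formyl group, one hydrogen, N8 and C5.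

The geometries come from B3LYP-D3(BJ)/def2-SVP; the barriers, electronic energies in the gas phase, count from the complex of the two partners. A complex of the two molecules lies 9.4 kcal/mol below them at B3LYP-D3(BJ)/def2-SVP, and the saddle point 4.5 kcal/mol below them: counted from the separated molecules the barrier would be negative, so the barriers here count from the complex. One caution: in a basis of this size each partner borrows the other's basis functions once the two are close, which lowers the complex and the transition state by a few kcal/mol against the separated molecules (basis-set superposition). +3.5 kcal/mol: by so much this step's barrier moves from B3LYP-D3(BJ)/def2-SVP, 4.9 kcal/mol, to ωB97M-V/def2-TZVP, 8.4 kcal/mol. Of its class 133 steps are computed alike: for them that move has a median of +3.7 kcal/mol, and eight of ten lie between +2.5 kcal/mol and +4.4 kcal/mol: this step lies inside that span. The barrier at B3LYP-D3(BJ)/def2-SVP with the class's median added came within 1.2 kcal/mol of the barrier at ωB97M-V/def2-TZVP in eight of ten or more of these steps: allow for as much on a next step of the class. For this step the sum is 8.6 kcal/mol and the barrier at ωB97M-V/def2-TZVP 8.4 kcal/mol: 0.2 kcal/mol apart, within the allowance; with nothing added the two barriers lie 3.5 kcal/mol apart; this step is itself among the 133 steps counted.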